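Bonds to break in `C[N:1]1[C:4](=[O:10])[C:2](=[O:3])[CH:6]=[C:8]1c1cccc([N+](=O)[O-])c1>>C/[N:1]=[C:8](\c1cccc([N+](=O)[O-])c1)[CH:6]=[C:2]=[O:3].[C-:4]#[O+:10]`: N1-C4 and C4-C2. Bonds to make between atoms that start apart: none.

The step drawn here, read from left to right, is a loss of carbon monoxide from a pyrrole-2,3-dione to an imidoylketene.

The reactant, `C[N:1]1[C:4](=[O:10])[C:2](=[O:3])[CH:6]=[C:8]1c1cccc([N+](=O)[O-])c1`, has one five-membered ring, built from one nitrogen and four carbons. Going round it, N1 is bonded to C4 and C8, C4 to C2, C2 to C6, and C6 to C8. C4 carries O10 and C2 carries O3, each as a carbonyl group, so the two carbonyl carbons are neighbours and C4 is the one bonded to the nitrogen. C6-C8 is the double bond of the ring. N1 bears a methyl group, C6 bears one hydrogen, and C8 bears a phenyl ring with a nitro group meta to the attachment.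

Cutting N1-C4 and C4-C2 takes C4 out of the ring with O10 still on it. These two atoms are carbon monoxide, `[C-:4]#[O+:10]`, drawn with a negative formal charge on C4 and a positive one on O10. C4-O10 is a double bond in the reactant and a triple bond in this product.

The other product, `C/[N:1]=[C:8](/[CH:6]=[C:2]=[O:3])c1cccc([N+](=O)[O-])c1`, is an open chain and has no ring apart from the phenyl ring. N1-C8 rises to a double bond, C6-C8 drops to a single bond, and C2-C6 rises to a double bond. N1 now has two carbon partners, the methyl carbon and C8. C2 has two partners as well, C6 and O3, and is the central carbon of the ketene unit.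

One set of geometries, optimised at B3LYP-D3(BJ)/def2-SVP, serves both levels; by reaction energy is meant the difference between the separate, relaxed molecules of the two sides; the comparison is of electronic energies in the gas phase. This step's reaction energy reads 40.8 kcal/mol at B3LYP-D3(BJ)/def2-SVP and 31.2 kcal/mol at B3LYP-D3(BJ)/def2-TZVP; that is a shift of -9.6 kcal/mol. Over 226 counted steps of this class, the shift has a median of -9.1 kcal/mol, eight of ten from -9.6 kcal/mol to -8.5 kcal/mol; among those counted, this step lies at the lower end of that span. With a further step of this class in hand, take 9.1 kcal/mol off its reaction energy at B3LYP-D3(BJ)/def2-SVP to estimate the one at B3LYP-D3(BJ)/def2-TZVP; 0.6 kcal/mol is the margin, as far as that span reaches from the median; such a margin covers the move from one level to the other and says nothing of the error left at the second. Applied to this step, the rule turns 40.8 kcal/mol into 31.7 kcal/mol (less 9.1 kcal/mol); the calculation at B3LYP-D3(BJ)/def2-TZVP has 31.2 kcal/mol; the difference, 0.5 kcal/mol, is inside the margin.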